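`C[C:8](=[O:5])[C-:1](C)[N+:4]#[C:3]c1c(F)c(F)c(F)c(F)c1F`

What does the group on C3 do to the barrier of this ring closure? Let us put the step on the board: `C[C:8](=[O:5])[C-:1](C)[N+:4]#[C:3]c1c(F)c(F)c(F)c(F)c1F>>C[c:8]1[o:5][c:3](-c2c(F)c(F)c(F)c(F)c2F)[n:4][c:1]1C`. Here C3 carries a pentafluorophenyl group. The partner we set beside it, `C[C:8](=[O:5])[C-:1](C)[N+:4]#[C:3]c1ccc(F)cc1`, carries a 4-fluorophenyl group on C3 and is otherwise drawn alike. In both reactants C3 is triply bonded to N4, C1 bears the formal negative charge, N4 bears the formal positive one, and C8 is the carbonyl carbon attached to C1, with O5 as its oxygen. The new bond is C3-O5. C8-O5 drops to a single bond, C3-N4 drops to a double bond, and C1-C8 rises to a double bond. The product, `Cc1nc(-c2c(F)c(F)c(F)c(F)c2F)oc1C`, holds a five-membered ring. The changed group sits directly on an atom that gains a bond.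

That leaves us several questions for the board. How high is the barrier with each group on C3? How far apart are C3 and O5 at each transition state, what charge does each of these atoms hold, and where does each member end?

We begin with the energies. The setting, unless another is named: electronic energy, ωB97M-V/def2-TZVP//B3LYP-D3(BJ)/def2-SVP, the gas phase, with a barrier measured from the reactant at its lowest located minimum. For our pair, going from the 4-fluorophenyl member to the pentafluorophenyl member lowers the barrier in electronic energy above the reactant at its lowest located minimum at ωB97M-V/def2-TZVP//B3LYP-D3(BJ)/def2-SVP in the gas phase by 1.3 kcal/mol, from 4.3 kcal/mol to 3.0 kcal/mol. We write a second pair of barriers beside these: the barrier in electronic energy above the reactant at its lowest located minimum at B3LYP-D3(BJ)/def2-SVP in the gas phase for the pentafluorophenyl member, 4.4 kcal/mol, is higher than that for the 4-fluorophenyl member, 3.2 kcal/mol.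

Now we turn to the two transition states. By bond order is meant the Wiberg bond order in the IAO basis, by charge the IAO charge, at B3LYP-D3(BJ)/def2-SVP. The transition state is early in both members. The group stands on C3, and the bond we ask about is C3-O5. How far apart are its two atoms at each saddle point? C3-O5 at the transition state of the pentafluorophenyl member, 2.37 Å, is shorter than that bond at the transition state of the 4-fluorophenyl member, 2.56 Å. We stay with C3, the carbon that carries the group, and read its charge: the charge on C3 at the transition state of the 4-fluorophenyl member, 0.20 e, is more positive than that at the transition state of the pentafluorophenyl member, 0.07 e.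

Where does each member end up? The reaction energy in electronic energy between the reactant and the product, each at its lowest located minimum at ωB97M-V/def2-TZVP//B3LYP-D3(BJ)/def2-SVP in the gas phase for the 4-fluorophenyl member, -50.7 kcal/mol, is lower than that for the pentafluorophenyl member, -47.8 kcal/mol.

Back at the transition state, we look at the other end of the new bond, O5. The charge on O5 at the transition state of the pentafluorophenyl member, -0.43 e, is more positive than that at the transition state of the 4-fluorophenyl member, -0.49 e. Does the charge on O5 go along with the barrier here? In this pair the lower barrier in electronic energy above the reactant at its lowest located minimum at ωB97M-V/def2-TZVP//B3LYP-D3(BJ)/def2-SVP in the gas phase goes with the less negative charge on O5 at the transition state.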